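`C[S:6]c1ccccc1Cl.C1CC1[C:9](=[O:2])[O:3][OH:4]`

The bonds to be made are S6-O4 and H4-O2, and the bonds to be broken are O4-H4 and O4-O3, all in this reaction: `C[S:6]c1ccccc1Cl.C1CC1[C:9](=[O:2])[O:3][OH:4]>>C[S@:6](c1ccccc1Cl)=[O:4].C1CC1[C:9]([OH:2])=[O:3]`. The step drawn here, read from left to right, is an oxidation of a sulfide or thiophene at sulfur by a peracid.

What are the two molecules? The sulfide is `C[S:6]c1ccccc1Cl`. Its S6 carries a methyl group and a benzene ring, and that ring bears a chlorine on the carbon next to the one bonded to S6. The peracid is `[O:2]=[C:9]([O:3][OH:4])C1CC1`. Its C9 is joined to one carbon of a cyclopropane ring, has a double bond to O2 and a single bond to O3, and the chain runs on from O3 to O4, which carries H4.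

What becomes of O4 and H4? O4 leaves the peracid: the O4-O3 bond breaks, and the new S6-O4 bond forms. H4 leaves O4 as well: the O4-H4 bond breaks, and the former H4 is bonded to O2 in the new H4-O2 bond.

What changes around C9? The bond O3-C9 rises to a double bond, and C9-O2 drops to a single bond. C9 keeps its bond to the cyclopropane ring.

What is new in the products? The sulfur product is `C[S@@:6](=[O:4])c1ccccc1Cl`, a sulfoxide: S6 now bears O4 and is drawn with a defined configuration. The other product is `O=C(O)C1CC1`, a carboxylic acid, and its cyclopropane ring is the ring of the peracid. The methyl group, the benzene ring and the chlorine stand on the sulfoxide as they stood on the sulfide.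

On geometries from B3LYP-D3(BJ)/def2-SVP throughout: electronic energies in the gas phase, with barriers from the separated molecules. At B3LYP/def2-SVP this step's barrier is 8.7 kcal/mol, at B3LYP-D3(BJ)/def2-SVP 4.5 kcal/mol: a move by -4.2 kcal/mol. In its class, 68 steps computed alike, the same change comes to -3.8 kcal/mol in the median and to between -5.6 kcal/mol and -3.2 kcal/mol in eight of ten: this step lies inside that span. Add the class's median to a barrier at B3LYP/def2-SVP: in eight of ten or more of these steps the sum lay within 1.8 kcal/mol of the barrier at B3LYP-D3(BJ)/def2-SVP; on a next step of the class allow for as much. On this step itself 8.7 kcal/mol with the median added gives 4.9 kcal/mol, 0.4 kcal/mol from the 4.5 kcal/mol at B3LYP-D3(BJ)/def2-SVP: within that allowance; with nothing added the two barriers lie 4.2 kcal/mol apart; this step is one of the 68 steps counted.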